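`C[C:6](C)(/[CH:3]=[CH:2]/c1cccnc1)[O:5][C:8]#[N:7]`

C6 carries two methyl groups and the oxygen O5, and it is joined to the alkene carbon C3. The other alkene carbon, C2, bears a pyridine ring. O5 carries the cyano group, made up of C8 and N7. The step as drawn is `C[C:6](C)(/[CH:3]=[CH:2]/c1cccnc1)[O:5][C:8]#[N:7]>>C[C:6](C)=[CH:3][C@H:2](c1cccnc1)[N:7]=[C:8]=[O:5]`. The new bond N7-C2 forms and O5-C6 breaks. C6-C3 and O5-C8 rise to double bonds, C3-C2 drops to a single bond, and N7-C8 drops from a triple to a double bond. The reacting atoms form a ring of six atoms at the transition state.

The step drawn here, read from left to right, is a [3,3]-sigmatropic rearrangement of an allylic cyanate or thiocyanate to an isocyanate or isothiocyanate.

From these structures one would expect a large release of energy as a cyanate became an isocyanate. The forecaster reasoned that the transition state should therefore come early and resemble the reactant. The forecaster judged that the tertiary carbon C6 would make O5-C6 a weak bond that should give way readily. It expected N7-C2 to lag, since the pyridine ring would give up its conjugation with the alkene as that bond closed. The forecaster pictured bond breaking running ahead of bond formation through a single transition state, in one stage. It reasoned that the two methyl groups and the release of energy should lower the barrier, and that the lost conjugation would raise it only slightly.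

For the numbers that follow, the level is B3LYP-D3(BJ)/def2-SVP in the gas phase, the energies are given in electronic energy and a barrier is counted from the minimum at the reactant end of the path, unless something else is named. The charges are IAO charges and the bond orders are of Wiberg's kind, in the IAO basis.

Where on the way does the transition state lie? The transition state is reached at 35% of the stretch of the path in which the bonds change. The atoms to watch are N7, C2, O5 and C6. 35% of the way along the stretch of the path in which the bonds change, the electronic energy at B3LYP-D3(BJ)/def2-SVP in the gas phase lies 8.6 kcal/mol above the minimum at the reactant end of the path; N7-C2 measures 2.58 Å (bond order 0.13), O5-C6 measures 2.18 Å (0.23). On its position by bond order, the blind forecast that the transition state would be early does not hold: the two forming and breaking bonds have made 42% of their change in bond order at the transition state, on average: by that measure (under 40% early, over 60% late) it is central; where it lies on the way, in per cent of the stretch, is another measure.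

How high is the climb to this point? The calculation finds a 14.4 kcal/mol barrier in electronic energy above the minimum at the reactant end of the path at ωB97M-V/def2-TZVP//B3LYP-D3(BJ)/def2-SVP in the gas phase. The path itself has an 8.6 kcal/mol barrier in electronic energy above the minimum at the reactant end of the path at B3LYP-D3(BJ)/def2-SVP in the gas phase. The blind forecast of 22.0 kcal/mol for the barrier in electronic energy above the minimum at the reactant end of the path at B3LYP-D3(BJ)/def2-SVP in the gas phase came out 13.4 kcal/mol too high.

Do N7-C2 and O5-C6 change together or one after the other? The blind forecast that O5-C6 would change before N7-C2 along the path holds: along the path O5-C6 changes before N7-C2. In figures, O5-C6 has made half of its change by 21% of the stretch of the path in which the bonds change, and N7-C2 has made half of its change by 73% of that stretch.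

What shape does the path have as a whole? The blind forecast that the path would run in one stage does not hold: the path runs in two stages through a single transition state, with no minimum between them.

The bond to watch next is N7-C2, with O5-C6 beside it. 97% of the way along the stretch of the path in which the bonds change, the electronic energy at B3LYP-D3(BJ)/def2-SVP in the gas phase lies 11.9 kcal/mol below the minimum at the reactant end of the path; N7-C2 measures 1.56 Å (bond order 0.85), O5-C6 measures 2.82 Å (0.01).

The point at 97% of that stretch is not the path's end: its energy stands 12.8 kcal/mol above the minimum at the product end of the path. The step comes with a -24.7 kcal/mol reaction energy in electronic energy between the minima at the two ends of the path at B3LYP-D3(BJ)/def2-SVP in the gas phase.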